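Start with the bond that forms and the bond that breaks, both in this one drawing: `[Pd+:5]([c:2]1cn(c(=O)nc1NO)[C@@H]1O[C@@H]([C@H](C1)O)CCO)(<-[OH:4][B-:3](O)(O)[c:1]1ccc(cc1)F)<-[P:6](c1ccccc1)(c1ccccc1)c1ccccc1>>[Pd:5](<-[OH:4][B:3](O)O)(<-[P:6](c1ccccc1)(c1ccccc1)c1ccccc1)([c:1]1ccc(cc1)F)[c:2]1c(NO)nc(=O)n([C@H]2C[C@@H]([C@H](O2)CCO)O)c1`. Pd5-C1 forms and C1-B3 breaks. The drawing shows a transmetalation from boron to palladium. Now read the drawing atom by atom. Pd5 holds C2, a member of a six-membered ring with two nitrogens, a carbonyl and a hydroxyamino group on the carbon beside C2. One ring nitrogen carries a five-membered ring with one oxygen in it, and that ring bears a hydroxyl and a hydroxyethyl chain. No bond in that five-membered ring changes in this step. The origin of energies and structures is OrbMol v2, a neural network potential. What else holds Pd5? The phosphine is triphenylphosphine, bound through P6. O4 also gives both its electrons to Pd5, and it sits on B3 as well. B3 carries three oxygens and a fluorophenyl ring, attached through C1, with the fluorine on the ring carbon opposite C1. That fluorophenyl ring is the group that moves, from B3 to Pd5. The drawing puts a positive charge on Pd5 and a negative charge on B3, and neither charge appears in the end structure.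

Does C1 already touch the metal? The drawing leaves it out, but C1 bridges B3 and Pd5 from the start. How do the neighbours sit around the metal? Around Pd5, C1 faces P6 and O4 faces C2 at the top. At the top the angle P6-Pd5-C1 is 175°, at the finish 174°.

Follow the shape along the path. At the outset Pd5-C1 is 2.31 Å, at the top 2.13 Å, at the finish 2.03 Å. C1-B3 goes from 1.66 Å at the outset to 2.03 Å at the top. Pd5-O4 is 2.14 Å at the outset and 2.17 Å at the top. Pd5-P6 passes from 2.26 Å at the outset to 2.32 Å at the top and to 2.39 Å at the finish. What happens at boron on the way? At the outset the total of the angles between the oxygens at B3 is 328°, at the top 343°, at the finish 360°. In the end structure, B3 holds its three oxygens alone, and Pd5 holds both rings, P6 and O4. The potential mimics ωB97M-V with def2-TZVPD. What does the climb cost you? Counting starts at the starting minimum, with gas-phase electronic energy. The path passes through a saddle point 13.1 kcal/mol above the start. The path started from a single starting conformer. The step ends 3.1 kcal/mol above its start. That same top gives you 10.0 kcal/mol for the reverse step. Just this step of the cycle was calculated.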